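What can be read off the drawings before any energy is asked for? In the diene `Cl[C:7]([CH:1]=[CH2:5])=[CH2:4]` a chlorine sits on C7, an inner carbon, and the ends C5 and C4 are plain methylene groups. In the dienophile `O=C(C(F)(F)F)[CH:8]=[CH2:3]` the trifluoroacetyl group hangs on C8, and C3 is an unsubstituted methylene end. Two bonds form, C5-C8 and C4-C3, and the product `O=C(C(F)(F)F)[C@@H:8]1[CH2:5][CH:1]=[C:7](Cl)[CH2:4][CH2:3]1` holds a six-membered ring. C1-C7 rises to a double bond, and C1-C5, C7-C4 and C8-C3 drop to single bonds. The path asked about is the exo one, with the ketone carbonyl group s-cis to the C8-C3 double bond.

How high should the saddle point lie? The forecaster reasoned that the trifluoromethyl ketone pulls electron density out of the dienophile double bond, so it expected a barrier below that of an unactivated alkene. The forecaster thought that the chlorine leaves the diene reasonably nucleophilic. It expected this path to lie above the best endo channel. The reaction energy was expected to be strongly negative, because the forecaster reasoned that two pi bonds become two sigma bonds.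

Which convention applies has to be fixed at this point: what follows is electronic energy at ωB97M-V/def2-TZVP on geometries from B3LYP-D3(BJ)/def2-SVP in the gas phase wherever nothing else is named, with each barrier counted from the separated molecules. For the climb the calculation finds a 13.7 kcal/mol barrier in electronic energy above the separated molecules at ωB97M-V/def2-TZVP//B3LYP-D3(BJ)/def2-SVP in the gas phase. On the height of the saddle point, the blind forecast of 17.0 kcal/mol for the barrier in electronic energy above the separated molecules at ωB97M-V/def2-TZVP//B3LYP-D3(BJ)/def2-SVP in the gas phase was 3.3 kcal/mol too high. The blind forecast of -38.0 kcal/mol for the reaction energy in electronic energy between the separate, relaxed molecules of the two sides at ωB97M-V/def2-TZVP//B3LYP-D3(BJ)/def2-SVP in the gas phase was 10.0 kcal/mol too high.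

What does the same saddle point cost in other kinds of energy? As a start, going from electronic energy to electronic energy with zero-point energy at B3LYP-D3(BJ)/def2-SVP in the gas phase raises the barrier, counted from the separated molecules, by 1.8 kcal/mol. The enthalpy of activation is the difference in enthalpy between the transition state and the starting molecules, thermal terms included. Here going from electronic energy to enthalpy at B3LYP-D3(BJ)/def2-SVP in the gas phase raises the barrier, counted from the separated molecules, by 1.1 kcal/mol. With the harmonic free energy the optimised structures yield a 28.6 kcal/mol barrier in free energy (harmonic, 1 atm) above the separated molecules at ωB97M-V/def2-TZVP//B3LYP-D3(BJ)/def2-SVP in the gas phase. Treating the low modes differently leads to a 29.4 kcal/mol barrier in free energy (low modes after Grimme, 1 atm) above the separated molecules at ωB97M-V/def2-TZVP//B3LYP-D3(BJ)/def2-SVP in the gas phase.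

What do other levels say on the same geometries? Side by side, on the geometries optimised at B3LYP-D3(BJ)/def2-SVP, the saddle point's and those of the minima on both sides, the barrier in electronic energy above the separated molecules in the gas phase comes to 5.9 kcal/mol at B3LYP-D3(BJ)/def2-SVP, 5.0 kcal/mol at B3LYP-D3(BJ)/6-31G(d), 11.7 kcal/mol at ωB97X-D/6-311+G(d,p), 10.3 kcal/mol at ωB97X-D/def2-SVP and 13.7 kcal/mol at ωB97M-V/def2-TZVP. Against the geometry's own level, in electronic energy in the gas phase, the change from B3LYP-D3(BJ)/def2-SVP to ωB97X-D/def2-SVP//B3LYP-D3(BJ)/def2-SVP raises the barrier, counted from the separated molecules, by 4.5 kcal/mol. With another basis, in electronic energy in the gas phase, the change from B3LYP-D3(BJ)/def2-SVP to ωB97X-D/6-311+G(d,p)//B3LYP-D3(BJ)/def2-SVP raises the barrier, counted from the separated molecules, by 5.8 kcal/mol.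

Which standard state is meant remains to be settled, and with the other one the computed value is a 27.5 kcal/mol barrier in free energy (low modes after Grimme, 1 M) above the separated molecules at ωB97M-V/def2-TZVP//B3LYP-D3(BJ)/def2-SVP in the gas phase.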